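`C[C:7]1=[C:6](c2cccnc2)[CH2:3][O:8][S@:1](=O)[CH2:9]1>>C[C:7]([C:6](c1cccnc1)=[CH2:3])=[CH2:9].O=[S:1]=[O:8]`

`COC(=O)[C:6]1=[C:7](C)[CH2:9][S@:1](=O)[O:8][CH2:3]1>>COC(=O)[C:6]([C:7](C)=[CH2:9])=[CH2:3].O=[S:1]=[O:8]`

One class holds both reactions shown: taken from left to right as drawn, either one is a retro-hetero-Diels-Alder loss of sulfur dioxide from a sultine to a diene.

One group is changed between the two sultines: the substituent on C6, a pyridine ring in the 3-pyridyl member and a methyl ester in the methoxycarbonyl member. On the left-hand side, each member is a single molecule with a six-membered ring. Round that ring, C7 is double-bonded to C6, C6 is joined to C3, C3 to O8, O8 to S1, S1 to C9, and C9 back to C7; S1 also carries a second oxygen atom. On the right-hand side, each member is two molecules: a diene with C3 and C9 as its methylene ends, and sulfur dioxide, which holds S1 and O8. The ring is gone: C9-S1 breaks and C3-O8 breaks. C9-C7 rises to a double bond, C6-C3 rises to a double bond, and O8-S1 rises to a double bond. C7-C6 drops to a single bond. The changed group sits on C6 on both sides, and C6 is itself an atom whose bonds change, through C7-C6 and C6-C3. On the left-hand side, the group stands next to C3, the carbon that bears O8. On the right-hand side, it stands on an inner carbon of the diene, next to the C3 methylene end.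

The four reaction energies are electronic energies, computed for the gas phase; lower means further towards the negative; at 1.0 kcal/mol or less apart, two reaction energies are too close to call; one definition serves both members: right-hand side less left-hand side, taken between the separate, relaxed molecules of the two sides; reactants and products keep the structures optimised at B3LYP-D3(BJ)/def2-SVP, at whichever level their energy is computed.

The reaction energies at B3LYP-D3(BJ)/def2-SVP are 16.8 kcal/mol (the 3-pyridyl member) and 16.9 kcal/mol (the methoxycarbonyl member): too close to call, the difference being 0.1 kcal/mol.

At B3LYP-D3(BJ)/def2-TZVP, 6.3 kcal/mol is computed as the reaction energy of the 3-pyridyl member, 7.4 kcal/mol as that of the methoxycarbonyl member, so that the 3-pyridyl member lies 1.1 kcal/mol lower.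

On paper, the methoxycarbonyl member's reaction forwards and the 3-pyridyl member's backwards add up to an exchange, whose energy is the methoxycarbonyl member's reaction energy less the 3-pyridyl member's.

On going from B3LYP-D3(BJ)/def2-SVP to B3LYP-D3(BJ)/def2-TZVP the reaction energy of the 3-pyridyl member shifts by -10.5 kcal/mol, the one of the methoxycarbonyl member by -9.5 kcal/mol; the difference between the two changes by 1.0 kcal/mol, from +0.1 kcal/mol to +1.1 kcal/mol.

The count for this class covers 306 pairs built from 266 reactions: 0.3 kcal/mol is the median size of a difference's change, 10.7 kcal/mol that of a reaction energy's shift; in eight pairs out of ten the change is 0.9 kcal/mol or less; a lower member is named at B3LYP-D3(BJ)/def2-SVP in 159 pairs; at B3LYP-D3(BJ)/def2-TZVP that member stays lower in 130, gives way in none, and the call is too close in 29; this pair was itself counted for the class.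

If a pair is a new one of this class, take the difference at B3LYP-D3(BJ)/def2-TZVP to be its value at B3LYP-D3(BJ)/def2-SVP: within 0.9 kcal/mol of that value eight times out of ten; in 130 of the 159 ranked pairs the lower member stays the same; one reaction energy alone shifts by 10.7 kcal/mol in the median, at least double the 0.3 kcal/mol of a difference; the accuracy of either level is not what these counts test.

This pair's own difference changes by 1.0 kcal/mol between the two settings, outside the rule's 0.9 kcal/mol; the call is too close at B3LYP-D3(BJ)/def2-SVP; at B3LYP-D3(BJ)/def2-TZVP the lower reaction energy belongs to the 3-pyridyl member.

How often such an estimate holds was counted on some computed cases of the class; for further cases it may hold less often.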